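`c1ccc([C:9]#[N+:5][S-:4])cc1.CC(=O)OCC[C:7]#[CH:6]>>CC(=O)OCC[c:7]1[s:4][n:5][c:9](-c2ccccc2)[cH:6]1`

`c1ccc([C:9]#[N+:5][S-:4])cc1.CCOC[C:7]#[CH:6]>>CCOC[c:7]1[s:4][n:5][c:9](-c2ccccc2)[cH:6]1`

As drawn, from left to right, either reaction is a 1,3-dipolar cycloaddition of a nitrile sulfide to an alkyne.

The dipole is the same in both reactions: benzonitrile sulfide, with a phenyl ring on C9, a triple bond from C9 to N5, and S4 on N5, drawn with a positive charge on N5 and a negative charge on S4. The alkyne is terminal in both reactions, with a hydrogen on C6 and a methylene group on C7. In the acetoxymethyl member and the ethoxy member alike, two bonds form: C9-C6 and S4-C7. No bond is drawn as breaking. C9-N5 and C6-C7, each drawn triple in the starting materials, end up as bonds of the new ring.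

The one change sits on the methylene attached to C7. In the acetoxymethyl member, that methylene carries a second methylene, which holds the oxygen of an acetate ester. In the ethoxy member, it carries an ethoxy group directly, through the ether oxygen. The changed group therefore stands on the atom next to C7, one of the atoms that takes a new bond, and is itself attached to no reacting atom.

Each product is an isothiazole, a five-membered ring of one sulfur, one nitrogen and three carbons. Around the ring the atoms run S4, N5, C9, C6, C7, with the phenyl ring on C9 and the side chain on C7.

The barriers are given in electronic energy, in the gas phase; each structure is the one optimised at B3LYP-D3(BJ)/def2-SVP, whatever the level of its energy; either member's barrier starts from the separated molecules; gaps of 1.0 kcal/mol or less are left uncalled.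

The barriers at B3LYP/def2-SVP are 17.0 kcal/mol for the acetoxymethyl member and 13.9 kcal/mol for the ethoxy member: the two lie 3.1 kcal/mol apart, and the ethoxy member has the lower barrier.

At B3LYP-D3(BJ)/def2-SVP, the acetoxymethyl member has a barrier of 5.4 kcal/mol and the ethoxy member one of 6.3 kcal/mol; with 0.9 kcal/mol between the two, the barriers are too close to call.

From B3LYP/def2-SVP to B3LYP-D3(BJ)/def2-SVP the acetoxymethyl member's barrier moves by -11.6 kcal/mol and the ethoxy member's by -7.6 kcal/mol; the ethoxy member's barrier less the acetoxymethyl member's makes a gap of -3.1 kcal/mol before the change and of +0.9 kcal/mol after, a move of 4.0 kcal/mol.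

Across 343 counted pairs of 273 reactions in this class, the same change of level moves a barrier by 7.8 kcal/mol in the median and a pair's gap by 0.3 kcal/mol, sizes without sign; eight of ten gaps move by 0.9 kcal/mol or less; among the 128 pairs with a called gap at B3LYP/def2-SVP the order is the same at B3LYP-D3(BJ)/def2-SVP for 87, the other way round for 10 and too close to call for 31; the count takes in this pair too.

With a further pair of the class in view, take the gap at B3LYP/def2-SVP as the estimate of the gap at B3LYP-D3(BJ)/def2-SVP, usually to within 0.9 kcal/mol; a barrier by itself moves by 7.8 kcal/mol in the median, at least twice as far as a gap (0.3 kcal/mol); none of these numbers says how accurate either level is.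

Worked on this pair: a move of 4.0 kcal/mol, beyond the allowance of 0.9 kcal/mol; the pair's order, called at B3LYP/def2-SVP, comes too close to call at B3LYP-D3(BJ)/def2-SVP.

How often such an estimate holds was counted on some computed cases of the class; for further cases it may hold less often.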